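When someone quotes "the barrier" for a step like this one, which number do they mean?

Look at the atom labels in `CCOC(=O)[C:5]1=[N:1][C@@H:2](C)[CH2:8]1>>CCOC(=O)[C:5](/[N:1]=[CH:2]/C)=[CH2:8]`: C8-C2 breaks, C8-C5 rises to a double bond, N1-C2 rises to a double bond, and C5-N1 drops to a single bond. Nothing else in the molecule changes its connections; the ester group on C5 and the methyl group on C2 stay where they are. The drawn reactant holds a four-membered ring, and the drawn product is an open chain. As drawn, from left to right, this step is a four-electron ring opening of a 1-azetine.

One saddle point separates these two ends, and yet several correct numbers can be quoted for its barrier. So your question splits into smaller ones. How high does the saddle point stand? From which starting point do we count? And what happens to the number when we keep the structures and swap the level?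

Before any number we fix a convention: unless something else is named, an energy here is an electronic energy at ωB97M-V/def2-TZVP on geometries from B3LYP-D3(BJ)/def2-SVP in the gas phase, and a barrier is counted from the reactant at its lowest located minimum. On that footing the step has a barrier in electronic energy above the reactant at its lowest located minimum at ωB97M-V/def2-TZVP//B3LYP-D3(BJ)/def2-SVP in the gas phase that comes to 33.6 kcal/mol.

Now the starting point. The reactant end of the path has a minimum of its own, a second place to begin the count. This start carries a barrier in electronic energy above the minimum at the reactant end of the path at ωB97M-V/def2-TZVP//B3LYP-D3(BJ)/def2-SVP in the gas phase that comes to 33.5 kcal/mol.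

Next comes the level of theory. Hold the structures still and let only the energy evaluation change. The barrier in electronic energy above the reactant at its lowest located minimum in the gas phase, always with the saddle point and the minima on both sides as optimised at B3LYP-D3(BJ)/def2-SVP, comes to 30.8 kcal/mol at B3LYP-D3(BJ)/def2-SVP, 31.7 kcal/mol at B3LYP/6-31G(d), 29.5 kcal/mol at B3LYP-D3(BJ)/def2-TZVP, 33.2 kcal/mol at M06-2X/def2-TZVP and 33.6 kcal/mol at ωB97M-V/def2-TZVP. Each level can also be set against the one that produced the geometries, so take those comparisons one at a time. To start, in electronic energy in the gas phase, the change from B3LYP-D3(BJ)/def2-SVP to B3LYP/6-31G(d)//B3LYP-D3(BJ)/def2-SVP moves the barrier, counted from the reactant at its lowest located minimum, by 0.9 kcal/mol, which counts as about the same. Next, in electronic energy in the gas phase, the change from B3LYP-D3(BJ)/def2-SVP to B3LYP-D3(BJ)/def2-TZVP//B3LYP-D3(BJ)/def2-SVP lowers the barrier, counted from the reactant at its lowest located minimum, by 1.4 kcal/mol. And for the last comparison, in electronic energy in the gas phase, the change from B3LYP-D3(BJ)/def2-SVP to M06-2X/def2-TZVP//B3LYP-D3(BJ)/def2-SVP raises the barrier, counted from the reactant at its lowest located minimum, by 2.3 kcal/mol.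

Where does the step lead? The path ends at the open chain `[CH2:8]=[C:5](/[N:1]=[CH:2]/C)C(=O)OCC`, with the ester group on C5 and C8 as a methylene end. The step has a reaction energy in electronic energy between the minima at the two ends of the path at ωB97M-V/def2-TZVP//B3LYP-D3(BJ)/def2-SVP in the gas phase that comes to -5.2 kcal/mol. The path also shows a reaction energy in electronic energy between the minima at the two ends of the path at B3LYP-D3(BJ)/def2-SVP in the gas phase that comes to -9.3 kcal/mol.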